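Bonds to make and break in `C[C:8]([O:4][CH2:3][C:6](c1ccco1)=[CH2:5])=[S:1]>>C[C:8](=[O:4])[S:1][CH2:5][C:6](c1ccco1)=[CH2:3]`: S1-C5 forms and O4-C3 breaks, in the same step. Reactant first, for my own reference. C8 carries a methyl group, a double bond to the sulfur S1 and a single bond to the oxygen O4. O4 is joined to the methylene carbon C3, C3 is joined to C6, and C6 has a double bond to the terminal methylene carbon C5. C6 is the middle carbon of this three-carbon allyl part, and its substituent is a furan ring, attached through the ring carbon next to the ring oxygen. S1, C8, O4, C3, C6 and C5 are the six atoms of the ring in which the bonds change at the saddle point, and that ring has the shape of a chair. Beside the two bonds above, four more change: C8-O4 rises to a double bond, S1-C8 drops to a single bond, C3-C6 rises to a double bond and C6-C5 drops to a single bond. New in the product: a carbonyl group at C8, a sulfur atom bearing C5, and a terminal methylene group at C3.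

We have computed 34 reactions of this reaction's class ourselves and counted them into a card (a summary in numbers, counted over reactions of one class); as drawn, each of them is a [3,3] rearrangement of an O-allylic thiono compound to the S-allylic thiolo compound, drawn as one step; they all start from an O-allyl thionoacetate with a group on the middle carbon of the allyl part; for each the path counted is the one that passes through a chair-shaped saddle point. All energies here are electronic, at ωB97M-V/def2-TZVP//B3LYP-D3(BJ)/def2-SVP in the gas phase, and a barrier is measured from the minimum at the reactant end of the path. With 33.3 kcal/mol as their median, eight of ten of the card's barriers fall between 32.5 kcal/mol and 35.9 kcal/mol. With each member left out in turn, the median of the others misses its barrier by 1.5 kcal/mol on the mean and comes within two kcal/mol for 76% of them. Estimated from the other members alone, this reaction's barrier is 33.2 kcal/mol. The calculation on this reaction itself puts the barrier at 34.1 kcal/mol. That lies inside the span of the card's middle eight tenths. The estimate is 0.9 kcal/mol too low; this miss is smaller than the card's mean error, 1.5 kcal/mol. At the saddle point, for S1-C5 the card's middle eight tenths run from 2.55 Å to 2.63 Å, the card's estimate is 2.59 Å, the calculated length 2.49 Å; for O4-C3 the card's middle eight tenths run from 1.88 Å to 1.91 Å, the card's estimate is 1.89 Å, the calculated length 1.84 Å.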